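Question: follow the transfer of two hydrogen atoms from `OCO` to `C/N=N/N` along its path, and say where the transition state lies, how high it stands and in what order the bonds change.

At the reactant end nothing has changed yet, and the two molecules are read as drawn. In `O[CH2:4][OH:2]` the carbon C4 carries two hydroxyl groups and two hydrogen atoms. One of these hydrogen atoms is H4. One of the hydroxyl groups is O2 with its hydrogen H2. In `C/[N:1]=[N:8]/N` the nitrogen atoms N1 and N8 are joined by a double bond. N1 bears a methyl group, N8 an amino group.

The products are `[O:2]=[CH:4]O` and `C[NH:1][NH:8]N`, and they tell what has to happen. C4-H4 breaks and O2-H2 breaks. H4-N1 forms and H2-N8 forms. C4-O2 rises to a double bond, and N8-N1 drops to a single bond. Counting round the reacting atoms gives C4, H4, N1, N8, H2 and O2, so the transition state holds a ring of six atoms.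

Three things are open. Where on the path does the transition state lie? How high is it? Do the two hydrogen atoms travel as a pair, or one and then the other?

Two conventions are needed to go on. On energies, barriers are counted from the complex of the two partners; unless something else is named they are given in electronic energy, in the gas phase, at B3LYP-D3(BJ)/def2-SVP. On bonds, by bond order is meant the Wiberg bond order in the IAO basis, by charge the IAO charge.

Now the walk along the path. On the reactant side, the things to look at are the distances from H4 to N1 and from H2 to N8, set against the two bonds that still hold these hydrogen atoms. At this level, 24% into the stretch of the path in which the bonds change, the energy at B3LYP-D3(BJ)/def2-SVP stands at 25.0 kcal/mol; H4-N1 is 1.62 Å long (bond order 0.13), H2-N8 is 1.55 Å long (0.18), C4-H4 is 1.13 Å long (0.80), O2-H2 is 0.98 Å long (0.70).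

Next comes the top. As to its place, the transition state lies at 48% of the stretch of the path in which the bonds change, and the transition state is central. For its height the calculation gives a barrier of 39.9 kcal/mol in electronic energy above the complex of the two partners at B3LYP-D3(BJ)/def2-SVP in the gas phase, and beside it stands a barrier of 47.6 kcal/mol in electronic energy above the complex of the two partners at ωB97M-V/def2-TZVP//B3LYP-D3(BJ)/def2-SVP in the gas phase.

What of the order of events? For the two bonds to nitrogen, along the path H4-N1 and H2-N8 change together. For the two bonds that are given up, along the path C4-H4 and O2-H2 change together. As to the form of the whole route, the path has a single stage.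

Beyond the top the same four distances are read once again, this time near the product end. There the points of interest are how closely H4 and H2 sit on their nitrogen atoms, and how distant C4 and O2 have become from them. At this level, 98% into the stretch of the path in which the bonds change, the energy at B3LYP-D3(BJ)/def2-SVP stands at 13.4 kcal/mol; H4-N1 is 1.03 Å long (bond order 0.86), H2-N8 is 1.03 Å long (0.82), C4-H4 is 1.96 Å long (0.04), O2-H2 is 1.68 Å long (0.08).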